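Trust nothing that the drawing cannot vouch for, and start with the drawing: `C[CH2:3][OH:5].COC(=O)c1ccc([N:4]=[CH2:6])cc1>>C[CH:3]=[O:5].COC(=O)c1ccc([NH:4][CH3:6])cc1`. On the left, C3 carries a methyl group, the hydrogen H3 and the oxygen O5, and O5 carries H5. In the imine, N4 is double-bonded to the methylene end C6, and N4 also sits on a benzene ring with an ester group at the opposite ring position. H3 has to travel from C3 to C6, and H5 from O5 to N4. So H3-C6 and H5-N4 form, H3-C3 and O5-H5 break, C3-O5 rises to a double bond, and C6-N4 drops to a single bond. As drawn, from left to right, this step is an uncatalysed transfer of two hydrogens from an alcohol to an imine.

What would one expect from these structures alone? The forecaster reasoned that H3 would leave C3 as a hydride from a neutral alcohol carbon. It reasoned that no metal or base would be there to make an alkoxide of the alcohol. The forecaster judged this departure to be the expensive part of the step. The ester group was thought to make C6 more electrophilic and to ease the arrival of the hydride. It was also expected to make N4 a weaker base. The forecaster concluded that H3-C6 should change before O5-H5, and that H5 would complete its move to N4 only once the hydride had landed. The path should therefore run in two stages through a single transition state, hydride first and proton second. The forecaster pictured that transition state near the middle of the path, neither early nor late.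

Such claims need numbers with their terms stated. What follows is electronic energy at B3LYP-D3(BJ)/def2-SVP in the gas phase, with each barrier counted from the complex of the two partners, wherever nothing else is named. By bond order is meant the Wiberg bond order in the IAO basis.

Where do H3 and H5 stand between the atoms they leave and the atoms they reach? 25% of the way along the stretch of the path in which the bonds change, the electronic energy at B3LYP-D3(BJ)/def2-SVP in the gas phase lies 15.3 kcal/mol above the complex of the two partners; H3-C6 measures 1.76 Å (bond order 0.09), H5-N4 measures 1.55 Å (0.18), H3-C3 measures 1.11 Å (0.85), O5-H5 measures 1.00 Å (0.70).

Is the saddle point anywhere near the middle of this stretch? 54% of the stretch of the path in which the bonds change lies before the transition state. The blind forecast that the transition state would be central holds: judged by how far the bond changes have come at the transition state, 48% on average (under 40% early, over 60% late), the transition state is central; the per cent of the stretch says where it lies on the way, which is another measure.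

How high does the climb to that transition state go? The calculation gives a barrier of 33.5 kcal/mol at ωB97M-V/def2-TZVP//B3LYP-D3(BJ)/def2-SVP in the gas phase, in electronic energy, above the complex of the two partners. Beside it stands a barrier of 27.1 kcal/mol at B3LYP-D3(BJ)/def2-SVP in the gas phase, in electronic energy, above the complex of the two partners. The blind forecast of 38.0 kcal/mol for the barrier in electronic energy above the complex of the two partners at B3LYP-D3(BJ)/def2-SVP in the gas phase proved 10.9 kcal/mol too high.

Which changes first, H3-C6 or O5-H5? H3-C6 reaches half of its change at 60% of the stretch of the path in which the bonds change; O5-H5 reaches half of its change at 51% of that stretch. As for the sequence, the blind forecast that H3-C6 would change before O5-H5 along the path has the numbers leaning against it: they put O5-H5 ahead, though not by enough on every measure for a firm call.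

Does the path really split into stages? The forecast that the path would run in two stages does not hold: the path has a single stage.

Past the transition state, has H3 really arrived at C6, and H5 at N4? 74% of the way along the stretch of the path in which the bonds change, the electronic energy at B3LYP-D3(BJ)/def2-SVP in the gas phase lies 15.1 kcal/mol above the complex of the two partners; H3-C6 measures 1.20 Å (bond order 0.74), H5-N4 measures 1.04 Å (0.74), H3-C3 measures 1.59 Å (0.20), O5-H5 measures 1.50 Å (0.15). The path goes on beyond the point at 74% of that stretch: the energy there is still 30.0 kcal/mol above the minimum at the product end of the path. The step closes with a reaction energy of -14.9 kcal/mol at B3LYP-D3(BJ)/def2-SVP in the gas phase, in electronic energy, between the minima at the two ends of the path.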